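I start with the scheme itself: `CC[N+:8](=[CH2:5])[O-:7].CCC/[CH:1]=[CH:6]/C>>CCC[C@@H:1]1[CH2:5][N:8](CC)[O:7][C@H:6]1C`. In the first partner, N8 carries an ethyl group, O7 and the methylene end C5; N8 bears the positive formal charge and O7 the negative one. In the second partner, the double bond C1-C6 has a propyl chain on C1 and a methyl group on C6, and each of those two carbons carries one hydrogen. The methylene end meets the propyl-bearing carbon, and the oxygen meets the methyl-bearing carbon. Two bonds form, C5-C1 and O7-C6, and C1, C5, N8, O7 and C6 close a five-membered ring in the product. C5-N8 drops to a single bond, and so does C1-C6. The step drawn here, read from left to right, is a 1,3-dipolar cycloaddition of a nitrone to an alkene.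

The calculation located the saddle point and the minima on both sides at B3LYP-D3(BJ)/def2-SVP. At that saddle point the five reacting atoms form a ring, and the transition state is endo, with the methyl group as the reference. Every other level is a single point on those structures. How high is the barrier at the level that produced the structures? What happens to that barrier when I change the level and leave the structures alone? And what is the energy balance between the starting molecules and the ring?

What follows is electronic energy at B3LYP-D3(BJ)/def2-SVP in the gas phase, with each barrier counted from the separated molecules, wherever nothing else is named. I take the levels in the order their names suggest: the functional changes in the first move, and the basis set changes in the second. With B3LYP-D3(BJ)/def2-SVP as the reference, PBE0-D3(BJ)/def2-SVP//B3LYP-D3(BJ)/def2-SVP moves the barrier, counted from the separated molecules, by no more than 1.0 kcal/mol, in electronic energy in the gas phase: the two values count as about the same. The second move keeps that functional and changes the basis set. With B3LYP-D3(BJ)/def2-SVP as the reference, PBE0-D3(BJ)/def2-TZVP//B3LYP-D3(BJ)/def2-SVP gives a barrier, counted from the separated molecules, that is 2.8 kcal/mol higher, in electronic energy in the gas phase.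

Now the barriers themselves, in that same order. Level after level on the same structures (the saddle point and the minima on both sides, from B3LYP-D3(BJ)/def2-SVP), the barrier in electronic energy above the separated molecules in the gas phase reads 10.8 kcal/mol at B3LYP-D3(BJ)/def2-SVP, 9.8 kcal/mol at PBE0-D3(BJ)/def2-SVP and 13.6 kcal/mol at PBE0-D3(BJ)/def2-TZVP.

Now the other end of the path, the product ring against the two starting molecules. The balance for the whole step comes to a reaction energy of -30.8 kcal/mol between the separate, relaxed molecules of the two sides, in electronic energy at B3LYP-D3(BJ)/def2-SVP in the gas phase. Next in the same order stands a reaction energy of -37.9 kcal/mol between the separate, relaxed molecules of the two sides, in electronic energy at PBE0-D3(BJ)/def2-SVP//B3LYP-D3(BJ)/def2-SVP in the gas phase. The closing value in that order is a reaction energy of -32.8 kcal/mol between the separate, relaxed molecules of the two sides, in electronic energy at PBE0-D3(BJ)/def2-TZVP//B3LYP-D3(BJ)/def2-SVP in the gas phase.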